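I look at the bonds first. Here is the step, a ketone and a ruthenium hydride going to an alcohol and a ruthenium amide. `Brc1ccc([C:1](CSc2ncnc3[nH]cnc23)=[O:4])cc1.[RuH:5]<-1<-2<-3<-4<-5<-6([N](CC[NH2:3]6)S(C)(=O)=O)<-[cH]6[cH]1[cH]2[cH]5[cH]4[cH]63>>Brc1ccc([C@@H:1](CSc2ncnc3[nH]cnc23)[OH:4])cc1.[Ru:5]1<-2<-3<-4<-5<-6([N](S(=O)(C)=O)CC[NH:3]1)<-[cH]1[cH]6[cH]5[cH]4[cH]3[cH]21`. As the drawing has it, C1-H5 and O4-H3 form while Ru5-H5 and N3-H3 break. The step is the reduction of a carbonyl group by a ruthenium hydride and the amine bound beside it. What sits on the metal? The ligands on Ru5 at the start include benzene and a mesylated ethylenediamine. H5 sits on Ru5 itself. H3 sits on N3, the amine nitrogen, and N3 is bonded to Ru5. C1 holds O4, a bromophenyl ring and a methylene bearing a purinyl thioether. OrbMol v2 (a neural network potential) yielded the structures and energies. I keep these labels in mind and turn to the forecast.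

The forecaster was given the drawing, the kind of step, the method and a note on the starting form, and no number. The forecaster reasoned that the hydridic H5 and the acidic H3 could reach the carbonyl together through a cyclic path, with no need for the ketone to bond to the metal. It judged that the mesyl group made the sulfonamide nitrogen a weak donor and that benzene donated only modestly, so the hydride was not especially aggressive. It reasoned that the para bromine and the thioether-bearing carbon activated the ketone, and it expected a hydrogen bond from N3-H3 to O4 to polarise the carbonyl already in the starting minimum. It therefore expected a low barrier from that complex, with some cost from losing part of the hydrogen-bond stabilisation and the aromatic conjugation of the carbonyl. It judged that the hydride moved first and the proton lagged, giving an asynchronous saddle point with the hydride substantially committed but not fully transferred. It reasoned that the new carbon-hydrogen and oxygen-hydrogen bonds and a hydrogen-bonded alcohol offset the lost carbonyl double bond and the unsaturated metal centre, and it leaned slightly uphill.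

Now I open the calculation. OrbMol v2 imitates ωB97M-V/def2-TZVPD; a small network trained at that level on like steps corrected its electronic energies. I check the partners. At the start and at the end the two drawn molecules form a single complex. The measure is gas-phase electronic energy, from the first minimum. How tall is the barrier? I find a saddle point 8.1 kcal/mol above the start. One conformer and arrangement of the partners was followed, and a lower one may exist. The guess of 9.0 kcal/mol for the barrier came out 0.9 kcal/mol too high. The end lies 2.0 kcal/mol below the start. That leaves 10.1 kcal/mol for the reverse step. The forecast of 2.0 kcal/mol for end minus start was 4.0 kcal/mol too high.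

Now I picture the saddle point. At the saddle point the hydride lies nearer to carbon than to the metal but still bridges both, and the proton is on the move. C1-H5 comes to 1.19 Å at the top, and at the top Ru5-H5 comes to 1.93 Å. The forecast of 1.55 Å for C1-H5 in the transition state came out 0.36 Å too long. On Ru5-H5 in the transition state the forecaster named 1.73 Å, which is 0.20 Å too short. I turn to the proton. O4-H3 reads 1.34 Å at the top, and at the top N3-H3 measures 1.17 Å. At the top the angle Ru5-H5-C1 comes to 149°, and the angle N3-H3-O4 measures 166° at the top. At the top O4-C1 comes to 1.33 Å, and Ru5-N3 is 2.09 Å at the top.

I finish with my caveats. Bond lengths at the start and the end are left out, as too few were checked. Zero-point energy is not part of the electronic energies, and a hydrogen moves in this step. The path runs through to the alcohol, and it is less sure that no ion pair, with the hydride alone moved, lies on the way behind a saddle point of its own. The other steps of the cycle were left out.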